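Look at the step on the board: `F[C:8]1=[CH:1][CH2:5][CH:3]=[CH:7][CH2:11]1>>F[c:8]1[cH:1][cH:5][cH:3][cH:7][cH:11]1.[H][H]`. As drawn, from left to right, this step is a loss of dihydrogen from a cyclohexa-1,4-diene to an arene. Which bonds have to be made and broken? H5-H11 forms, while H5-C5 and C11-H11 break. Where do those two hydrogens sit? You find them on C5 and C11, which stand opposite each other in the six-membered ring of the diene, and each of these carbons carries two hydrogens. What else is on that ring? A fluorine, on C8, and C8 is bonded directly to C11. On the right you have fluorobenzene and dihydrogen. Now read the ring bonds: C5-C1, C5-C3, C8-C11 and C11-C7 gain double-bond character, and C1-C8 and C7-C3, drawn double in the diene, become bonds of the arene ring.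

As its zero a barrier has the reactant at its lowest located minimum; the structures are the gas-phase ones throughout, and a solvent model is laid on them in single-point calculations; barriers are told in electronic energy, at B3LYP-D3(BJ)/def2-SVP. For this step a barrier of 50.2 kcal/mol in the gas phase stands beside one of 50.1 kcal/mol in a conductor-like polarizable continuum model of toluene; the shift with the change of medium is -0.1 kcal/mol. Among the steps counted for the class, 117 in all, eight of ten shifts lie from -0.3 kcal/mol to -0.1 kcal/mol, around a median of -0.2 kcal/mol; this step, itself counted, lies at the upper edge of that span. Should a further step of the class come up, the class's rule gives that step's barrier in the conductor-like model of toluene as the one in the gas phase less 0.2 kcal/mol, plus or minus 0.1 kcal/mol (so far does the span reach from its median); the margin takes up the spread of the shift: how near a continuum model comes to a real solvent is another matter. Worked through for this step, 50.2 kcal/mol less 0.2 kcal/mol equals 50.0 kcal/mol; in the conductor-like model of toluene the calculation finds 50.1 kcal/mol; the gap, 0.1 kcal/mol, lies inside the margin; the barrier in the gas phase, left as it is, lies just as far from the value computed in the conductor-like model of toluene, 0.1 kcal/mol.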